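`FC(F)[C:1](=[CH2:5])[N-:2][N+:3]#[C:9]c1ccccc1>>FC(F)[C:1]1=[N:2][N:3]=[C:9](c2ccccc2)[CH2:5]1`

`c1ccc([C:9]#[N+:3][N-:2][C:1](c2cccnc2)=[CH2:5])cc1>>c1ccc([C:9]2=[N:3][N:2]=[C:1](c3cccnc3)[CH2:5]2)cc1`

The two reactions drawn here belong to one class: read from left to right, each is a 1,5-electrocyclisation of an N-vinyl nitrile imine.

One group on C1 is swapped to get from the difluoromethyl member to the 3-pyridyl member, and every other atom in the two drawings stays the same. In the difluoromethyl member, C1 carries a carbon with two fluorines and one hydrogen on it. In the 3-pyridyl member, C1 carries a pyridine ring, bonded through a ring carbon with one further ring carbon between it and the ring nitrogen.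

Each starting molecule is an open chain. The methylene carbon C5 is double-bonded to C1, and C1 is bonded to N2, which carries the negative charge. N2 is bonded to N3, which carries the positive charge, and N3 is triple-bonded to C9, which bears a phenyl ring in both members.

In both reactions, C9-C5 forms and closes the ring, and no bond breaks as drawn. Along the chain, C1-C5 drops to a single bond, N2-C1 rises to a double bond, and C9-N3 drops to a double bond.

The changed group sits on C1. That atom is directly bonded to C5, one end of the new bond, and is not itself part of that bond.

Each product is a neutral five-membered ring of C1, N2, N3, C9 and C5. The two nitrogens stand side by side, C5 is a methylene between C1 and C9, the phenyl ring stays on C9, and the changed group stays on C1.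

The energies in both media rest on the geometries optimised in the gas phase; the two barriers have one kind of zero: the reactant at its lowest located minimum; gaps of 1.0 kcal/mol or less are left uncalled; electronic energy and the level B3LYP-D3(BJ)/def2-SVP hold for every barrier here.

The difluoromethyl member comes to a barrier of 18.2 kcal/mol in the gas phase, the 3-pyridyl member to one of 16.0 kcal/mol; the gap is 2.2 kcal/mol, and the lower barrier is the 3-pyridyl member's.

The barriers in a conductor-like polarizable continuum model of acetonitrile are 17.7 kcal/mol for the difluoromethyl member and 16.1 kcal/mol for the 3-pyridyl member; the gap is 1.6 kcal/mol, and the lower barrier is the 3-pyridyl member's.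

Between the gas phase and the conductor-like model of acetonitrile the two barriers move by -0.5 kcal/mol (the difluoromethyl member) and +0.1 kcal/mol (the 3-pyridyl member); the gap, the 3-pyridyl member's barrier less the difluoromethyl member's, goes from -2.2 kcal/mol to -1.6 kcal/mol: a move of 0.6 kcal/mol.

With 86 pairs of 59 reactions of this class counted, a single barrier moves by a median of 0.5 kcal/mol, the gap of a pair by a median of 0.4 kcal/mol, signs left aside; eight of ten gaps keep within 0.7 kcal/mol; 41 of the pairs have a gap that is called in the gas phase: in the conductor-like model of acetonitrile the order is kept in 29 of these, turned round in none and too close to call in 12; the count holds this pair too.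

Should a further pair of this class come up, the gap in the conductor-like model of acetonitrile is estimated as the gap in the gas phase, plus or minus 0.7 kcal/mol in eight cases of ten; the barriers themselves move somewhat further: 0.5 kcal/mol in the median against 0.4 kcal/mol, less than twice as far; these numbers are on the change of medium alone, not on how true the continuum model is.

This pair's gap moves by 0.6 kcal/mol, within the 0.7 kcal/mol that eight of ten keep; the pair's order holds: the 3-pyridyl member has the lower barrier in the gas phase and in the conductor-like model of acetonitrile.

How often such an estimate holds was counted on some computed cases of the class; for further cases it may hold less often.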